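`C[C:5](C)(C(=O)C(F)(F)F)[C:2](=O)[N:3]=[N+:8]=[N-:7]>>C[C:5](C)(C(=O)C(F)(F)F)[N:3]=[C:2]=O.[N:8]#[N:7]`

`CC(C)[C:5](C)(C)[C:2](=O)[N:3]=[N+:8]=[N-:7]>>CC(C)[C:5](C)(C)[N:3]=[C:2]=O.[N:8]#[N:7]`

The pair shown is made of two reactions of a single class: from left to right as drawn, a Curtius rearrangement each time.

The trifluoroacetyl member and the isopropyl member share one core. On the left-hand side of each stands a single molecule, an acyl azide: the carbonyl carbon C2 carries the chain N3, N8, N7 and is bonded to C5, a carbon with four carbon neighbours, two of them methyl groups. On the right-hand side of each stand two molecules, an isocyanate and dinitrogen. The right-hand side has one new bond: C5-N3 forms. Two bonds are gone: C5-C2 breaks and N3-N8 breaks. C2-N3 rises to a double bond, and N3, C2 and the oxygen now make up the isocyanate chain on C5. N8-N7 rises to a triple bond in the dinitrogen.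

The one group that differs is the fourth substituent on C5. In the trifluoroacetyl member it is a trifluoroacetyl group, bonded through its carbonyl carbon; in the isopropyl member it is an isopropyl group, bonded through its central carbon. On both sides of each reaction that group sits directly on C5, an atom whose bonds change: next to C2 on the left-hand side, next to N3 on the right-hand side.

Either member's reaction energy is a difference between the separate, relaxed molecules of the two sides: right-hand side less left-hand side; lower means more negative or less positive, and a lower member is named only where the two differ by more than 1.0 kcal/mol; only the kind of energy changes; level and medium stay B3LYP-D3(BJ)/def2-SVP and the gas phase; the structures of reactants and products were optimised once, at B3LYP-D3(BJ)/def2-SVP, and their harmonic frequencies come from that level too; the zero-point-corrected energy of a molecule is its electronic energy together with what its harmonic vibrations hold at absolute zero.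

In electronic energy the reaction energy of the trifluoroacetyl member is -44.2 kcal/mol and that of the isopropyl member -46.0 kcal/mol: the isopropyl member is lower in reaction energy by 1.8 kcal/mol.

The reaction energies in the zero-point-corrected energy are -46.7 kcal/mol (the trifluoroacetyl member) and -48.6 kcal/mol (the isopropyl member); the two differ by 1.9 kcal/mol, with the isopropyl member the lower.

The difference, the isopropyl member's reaction energy less the trifluoroacetyl member's, is itself a reaction energy: that of a formal exchange, the isopropyl member's reaction run forwards and the trifluoroacetyl member's run backwards.

The shifts from electronic energy to the zero-point-corrected energy are -2.5 kcal/mol (the trifluoroacetyl member) and -2.6 kcal/mol (the isopropyl member); the difference between the two changes by 0.1 kcal/mol, from -1.8 kcal/mol to -1.9 kcal/mol.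

The count for this class covers 297 pairs built from 203 reactions: 0.1 kcal/mol is the median size of a difference's change, 2.6 kcal/mol that of a reaction energy's shift; in eight pairs out of ten the change is 0.2 kcal/mol or less; ranking is possible in electronic energy for 148 pairs: in the zero-point-corrected energy the ranking comes out the same in 138, opposite in none, too close to call in 10; this pair was itself counted.

For a pair of the class that was not counted, no correction is applied: the difference in electronic energy is taken over in the zero-point-corrected energy, and eight times out of ten that misses by 0.2 kcal/mol or less; the lower member stays the lower in 138 of 148 pairs that can be ranked; the 0.1 kcal/mol of a difference compares with 2.6 kcal/mol for a reaction energy on its own: at least double; the counts compare one setting with the other and give no verdict on the harmonic treatment.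

Held against that rule, this pair's difference changes by 0.1 kcal/mol, within the rule's 0.2 kcal/mol; and the isopropyl member keeps the lower reaction energy from electronic energy to the zero-point-corrected energy.

How often such an estimate holds was counted on some computed cases of the class; for further cases it may hold less often.

With the geometries unchanged, a better level, ωB97M-V/def2-TZVP, gives electronic reaction energies of -53.8 kcal/mol for the trifluoroacetyl member and -55.2 kcal/mol for the isopropyl member.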